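`[CH2:9]=[N+:8]=[N-:6].c1coc([C:7]#[CH:4])n1>>c1coc([C:7]2=[CH:4][N:6]=[N:8][CH2:9]2)n1`

`[CH2:9]=[N+:8]=[N-:6].O=[N+]([O-])c1cccc([C:7]#[CH:4])c1>>O=[N+]([O-])c1cccc([C:7]2=[CH:4][N:6]=[N:8][CH2:9]2)c1`

Read from left to right, both reactions drawn here are of one class: each is a 1,3-dipolar cycloaddition of a diazo compound to an alkyne.

In both reactions the diazo partner is the same molecule, diazomethane, a chain of three atoms: the methylene carbon C9, the central nitrogen N8 with a positive formal charge, and the terminal nitrogen N6 with a negative one. The alkyne unit is also the same in both: C7 is triple-bonded to C4, and C4 bears a hydrogen. The two ends of the chain add across that triple bond, C9 to C7 in the new bond C9-C7 and N6 to C4 in the new bond N6-C4, so two bonds form. C9-N8 drops to a single bond, C7-C4 drops to a double bond, and neither pair of atoms comes apart. The one group that is changed sits directly on C7, an atom that gains a bond. In the oxazol-2-yl member it is an oxazole ring, joined to C7 through the ring carbon between its oxygen and its nitrogen. In the 3-nitrophenyl member it is a benzene ring, joined to C7 through one ring carbon, with a nitro group meta to that carbon. Each product is a ring of five atoms, C7, C4, N6, N8 and C9, with a double bond between N6 and N8, a methylene at C9, and the changed group on C7.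

All barriers here are electronic energies from one level, B3LYP-D3(BJ)/def2-SVP; the geometries come from the gas phase for both media; gaps of 1.0 kcal/mol or less are left uncalled; both members' barriers are counted from the separated molecules.

In the gas phase one finds a barrier of 8.0 kcal/mol for the oxazol-2-yl member and of 13.7 kcal/mol for the 3-nitrophenyl member; between the two lies a gap of 5.7 kcal/mol, the oxazol-2-yl member being the lower.

The oxazol-2-yl member comes to a barrier of 10.3 kcal/mol in a conductor-like polarizable continuum model of acetonitrile, the 3-nitrophenyl member to one of 14.7 kcal/mol: the two lie 4.4 kcal/mol apart, and the oxazol-2-yl member has the lower barrier.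

With the change of medium the oxazol-2-yl member's barrier moves by +2.3 kcal/mol and the 3-nitrophenyl member's by +1.0 kcal/mol; the 3-nitrophenyl member's barrier less the oxazol-2-yl member's makes a gap of +5.7 kcal/mol before the change and of +4.4 kcal/mol after, a move of 1.3 kcal/mol.

Among 326 counted pairs that 312 reactions of the class form, the sizes of the moves have these medians: 1.5 kcal/mol for a barrier, 0.6 kcal/mol for a gap; for eight of ten gaps the move is 1.4 kcal/mol or less; where the gap is called in the gas phase, in 225 pairs, the order holds in the conductor-like model of acetonitrile in 203, turns in 1 and is too close to call in 21; this pair is among those counted.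

When a further pair of the class is taken up, what the gap is in the gas phase serves as the estimate in the conductor-like model of acetonitrile, and eight of ten stay within 1.4 kcal/mol of that; a barrier by itself moves by 1.5 kcal/mol in the median, at least twice as far as a gap (0.6 kcal/mol); these numbers leave aside how near the continuum model comes to the truth.

Worked on this pair: a move of 1.3 kcal/mol, within the allowance of 1.4 kcal/mol; the pair's order holds: the oxazol-2-yl member has the lower barrier in the gas phase and in the conductor-like model of acetonitrile.

How often such an estimate holds was counted on some computed cases of the class; for further cases it may hold less often.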